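`Fc1cccc([C:8]#[N+:9][O-:6])c1.CS[CH:5]=[CH2:7]`

Two bonds have to be made in this step: C8-C5 forms between the nitrile oxide carbon and the sulfur-bearing carbon of the alkene, and O6-C7 forms between the oxide oxygen and the methylene end. No bond of the drawn structures is broken outright. C8-N9 drops to a double bond, and C5-C7 drops to a single bond. The reactants are `Fc1cccc([C:8]#[N+:9][O-:6])c1` and `CS[CH:5]=[CH2:7]`, and the product is `CS[C@H:5]1[C:8](c2cccc(F)c2)=[N:9][O:6][CH2:7]1`, in which the methylthio group stands on C5, next to the carbon that carries the fluorophenyl ring. At the saddle point the reacting atoms form a ring of five atoms: C8, N9, O6, C7 and C5.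

The saddle point and the minima on both sides were optimised at B3LYP-D3(BJ)/def2-SVP in the gas phase; each of the other levels enters as a single point on those structures. How high is the barrier at the geometry's own level, and by how much does the number differ at each of the four other levels? A convention is needed to begin with: barriers are counted from the separated molecules; unless something else is named they are given in electronic energy, in the gas phase, at B3LYP-D3(BJ)/def2-SVP.

The shifts come before the barriers themselves. With the Pople basis set and the same hybrid, in electronic energy in the gas phase, the change from B3LYP-D3(BJ)/def2-SVP to B3LYP/6-31G(d)//B3LYP-D3(BJ)/def2-SVP raises the barrier, counted from the separated molecules, by 7.4 kcal/mol (this shift includes the effect of dropping the dispersion correction). Next in the series, in electronic energy in the gas phase, the change from B3LYP-D3(BJ)/def2-SVP to M06-2X/6-31G(d)//B3LYP-D3(BJ)/def2-SVP raises the barrier, counted from the separated molecules, by 4.4 kcal/mol. For that same Minnesota family with the triple-zeta set, in electronic energy in the gas phase, the change from B3LYP-D3(BJ)/def2-SVP to M06-2X/def2-TZVP//B3LYP-D3(BJ)/def2-SVP raises the barrier, counted from the separated molecules, by 9.0 kcal/mol. For the range-separated level, in electronic energy in the gas phase, the change from B3LYP-D3(BJ)/def2-SVP to ωB97X-D/6-311+G(d,p)//B3LYP-D3(BJ)/def2-SVP raises the barrier, counted from the separated molecules, by 5.7 kcal/mol.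

These statements concern this one saddle point and these five levels, and they carry no verdict on which value is to be trusted. As for the barriers in full, with the saddle point and the minima on both sides kept as optimised at B3LYP-D3(BJ)/def2-SVP, the barrier in electronic energy above the separated molecules in the gas phase comes to 11.2 kcal/mol at B3LYP-D3(BJ)/def2-SVP, 18.6 kcal/mol at B3LYP/6-31G(d), 15.6 kcal/mol at M06-2X/6-31G(d), 20.2 kcal/mol at M06-2X/def2-TZVP and 16.9 kcal/mol at ωB97X-D/6-311+G(d,p).

The reaction energies are a separate matter. The geometry's own level yields a reaction energy in electronic energy between the separate, relaxed molecules of the two sides at B3LYP-D3(BJ)/def2-SVP in the gas phase that comes to -43.3 kcal/mol. The single points then furnish a reaction energy in electronic energy between the separate, relaxed molecules of the two sides at B3LYP/6-31G(d)//B3LYP-D3(BJ)/def2-SVP in the gas phase that comes to -38.2 kcal/mol. Then comes a reaction energy in electronic energy between the separate, relaxed molecules of the two sides at M06-2X/6-31G(d)//B3LYP-D3(BJ)/def2-SVP in the gas phase that comes to -52.7 kcal/mol. The fourth entry is a reaction energy in electronic energy between the separate, relaxed molecules of the two sides at M06-2X/def2-TZVP//B3LYP-D3(BJ)/def2-SVP in the gas phase that comes to -44.6 kcal/mol. The series closes with a reaction energy in electronic energy between the separate, relaxed molecules of the two sides at ωB97X-D/6-311+G(d,p)//B3LYP-D3(BJ)/def2-SVP in the gas phase that comes to -46.0 kcal/mol.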